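What can be read off the drawing before any number is asked for? The reactant `C[C:6]1([OH:9])OC[C:8](=O)[NH:1]1` is a ring of five atoms. C6 bears a methyl group and the hydroxyl oxygen O9, and it is bonded to the ring ether oxygen and to N1. N1 bears a hydrogen and is bonded to C8, the carbonyl carbon of the amide, which is joined through a methylene group to the ether oxygen. The product `[H]/[N:1]=[C:6](\C)OC[C:8](=O)[OH:9]` is an open chain. To get there, C8-O9 forms, N1-C8 breaks and C6-O9 breaks, while C6-N1 rises to a double bond. The hydrogen on O9 and the hydrogen on N1 stay where they are drawn. The reacting atoms O9, C8, N1 and C6 form a ring of four atoms at the transition state.

What would one expect from this alone? The forecaster reasoned that no proton moves, so that no hydrogen transfer could help the rearrangement. It thought that a four-centre rearrangement with an amide nitrogen leaving and a neutral hydroxyl attacking should be costly, and it expected the methyl group and the ether oxygen on C6 to help only slightly. The forecaster pictured O9 closing on C8 first, since a tetrahedral-like arrangement at C8 could build up before C6-O9 had to lengthen. Loss of N1 from C8 and the cutting of C6-O9 should then follow, because the double bond from C6 to N1 could form as compensation. The path was therefore expected to show two stages, attack and then collapse of the ring. The forecaster judged that bond making and bond breaking would be nearly balanced in energy, so it expected a transition state near the middle.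

Two conventions have to be known before anything can be checked. For the energies, energies are given in electronic energy at B3LYP-D3(BJ)/def2-SVP in the gas phase, unless something else is named, and a barrier is counted from the minimum at the reactant end of the path. For the bonds, bond orders are Wiberg bond orders in the IAO basis and charges are IAO charges.

Where do the three bonds around O9 and C8 stand on the way up? In the calculation, 26% into the stretch of the path in which the bonds change, the electronic energy at B3LYP-D3(BJ)/def2-SVP in the gas phase stands at 46.7 kcal/mol above the minimum at the reactant end of the path; C8-O9 is 2.11 Å long (bond order 0.16), N1-C8 is 1.47 Å long (0.94), C6-O9 is 1.86 Å long (0.57).

How high does the path go? Its top gives a 57.1 kcal/mol barrier in electronic energy above the minimum at the reactant end of the path at B3LYP-D3(BJ)/def2-SVP in the gas phase. A second level on the same geometries yields a 56.7 kcal/mol barrier in electronic energy above the minimum at the reactant end of the path at ωB97M-V/def2-TZVP//B3LYP-D3(BJ)/def2-SVP in the gas phase. As to the height, the blind forecast of 40.0 kcal/mol for the barrier in electronic energy above the minimum at the reactant end of the path at B3LYP-D3(BJ)/def2-SVP in the gas phase came out 17.1 kcal/mol too low.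

Where on the path does that top lie? The transition state comes at 42% of the stretch of the path in which the bonds change. On its position, the blind forecast that the transition state would be central holds: judged by how far the bond changes have come, the transition state is central.

What is left of the old bonds on the product side, and how far has the new one closed? Here 75% into the stretch of the path in which the bonds change, the electronic energy at B3LYP-D3(BJ)/def2-SVP in the gas phase stands at 36.9 kcal/mol above the minimum at the reactant end of the path; C8-O9 is 1.47 Å long (bond order 0.85), N1-C8 is 1.83 Å long (0.40), C6-O9 is 2.44 Å long (0.02).

Which of the two breaking bonds goes ahead of the other? The computed bond orders say that along the path N1-C8 lags behind C6-O9. Turning to the sequence of the two bonds at O9: the blind forecast that C8-O9 would change before C6-O9 along the path has the numbers leaning against it: they put C6-O9 ahead, though not by enough on every measure for a firm call.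

Is there a pause that divides the path? The forecast that the path would run in two stages does not hold: along the path the bonds change in one stage.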